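Start with the groups on the reacting atoms in `CC[C:4]#[N+:3][CH2-:7].C[C:9](C)=[CH:5]OC(F)(F)F>>CC[C:4]1=[N:3][CH2:7][C@@H:5](OC(F)(F)F)[C:9]1(C)C`. In the first molecule, C4 carries an ethyl group and is triply bonded to N3, which bears a formal positive charge. N3 is joined to C7, a methylene end with a formal negative charge. In the second molecule, C9 carries two methyl groups. Its double-bond partner C5 carries one hydrogen and the oxygen of the trifluoromethoxy group.

Two bonds must form: C4-C9 and C7-C5. C9-C5 drops to a single bond. The product is a five-membered ring with one nitrogen in it. The ethyl group stays on the ring carbon that is double-bonded to that nitrogen, and the two methyl groups sit on the ring carbon next door.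

The step drawn here, read from left to right, is a 1,3-dipolar cycloaddition of a nitrile ylide to an alkene.

A chemist planning to make this ring has plain questions. How high is the barrier, and how far does that number differ from one level of theory to another? What is the reaction energy at each level?

The saddle point and the minima on both sides were optimised at B3LYP-D3(BJ)/def2-SVP in gas phase, and every other level here is a single point on those geometries. The level here is B3LYP-D3(BJ)/def2-SVP in the gas phase and the kind of energy electronic energy, save where another is named; a barrier is measured from the separated molecules.

Take the shifts before the barriers themselves. One level carries the same name minus its dispersion term, on the same basis set. From B3LYP-D3(BJ)/def2-SVP to B3LYP/def2-SVP//B3LYP-D3(BJ)/def2-SVP the barrier, counted from the separated molecules, rises by 8.6 kcal/mol; both barriers are in electronic energy in the gas phase.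

The next level keeps the name of the geometry's own level and changes the basis set. From B3LYP-D3(BJ)/def2-SVP to B3LYP-D3(BJ)/def2-TZVP//B3LYP-D3(BJ)/def2-SVP the barrier, counted from the separated molecules, rises by 2.5 kcal/mol; both barriers are in electronic energy in the gas phase.

Now the basis set stays put and the name changes. From B3LYP-D3(BJ)/def2-SVP to M06-2X/def2-TZVP//B3LYP-D3(BJ)/def2-SVP the barrier, counted from the separated molecules, rises by 3.4 kcal/mol; both barriers are in electronic energy in the gas phase.

Another name comes in on that same basis set. From B3LYP-D3(BJ)/def2-SVP to PBE0-D3(BJ)/def2-TZVP//B3LYP-D3(BJ)/def2-SVP the barrier, counted from the separated molecules, rises by 1.4 kcal/mol; both barriers are in electronic energy in the gas phase.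

One more name remains on that basis set. From B3LYP-D3(BJ)/def2-SVP to ωB97X-D/def2-TZVP//B3LYP-D3(BJ)/def2-SVP the barrier, counted from the separated molecules, rises by 4.6 kcal/mol; both barriers are in electronic energy in the gas phase.

With the shifts told, here are the barriers themselves, level by level in that same order: on the geometries optimised at B3LYP-D3(BJ)/def2-SVP, the saddle point's and those of the minima on both sides, the barrier in electronic energy above the separated molecules in the gas phase comes to 5.6 kcal/mol at B3LYP-D3(BJ)/def2-SVP, 14.2 kcal/mol at B3LYP/def2-SVP, 8.1 kcal/mol at B3LYP-D3(BJ)/def2-TZVP, 9.0 kcal/mol at M06-2X/def2-TZVP, 7.0 kcal/mol at PBE0-D3(BJ)/def2-TZVP and 10.2 kcal/mol at ωB97X-D/def2-TZVP.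

Now the two ends of the path, the relaxed molecules on the left against the relaxed product on the right. The geometry's own level puts the step at a reaction energy in electronic energy between the separate, relaxed molecules of the two sides at B3LYP-D3(BJ)/def2-SVP in the gas phase that comes to -70.1 kcal/mol. The level with the same name minus its dispersion term has a reaction energy in electronic energy between the separate, relaxed molecules of the two sides at B3LYP/def2-SVP//B3LYP-D3(BJ)/def2-SVP in the gas phase that comes to -60.6 kcal/mol. The change of basis set brings a reaction energy in electronic energy between the separate, relaxed molecules of the two sides at B3LYP-D3(BJ)/def2-TZVP//B3LYP-D3(BJ)/def2-SVP in the gas phase that comes to -64.6 kcal/mol. The three other names then come in turn, starting with a reaction energy in electronic energy between the separate, relaxed molecules of the two sides at M06-2X/def2-TZVP//B3LYP-D3(BJ)/def2-SVP in the gas phase that comes to -73.0 kcal/mol. The second of them has a reaction energy in electronic energy between the separate, relaxed molecules of the two sides at PBE0-D3(BJ)/def2-TZVP//B3LYP-D3(BJ)/def2-SVP in the gas phase that comes to -75.4 kcal/mol. The third has a reaction energy in electronic energy between the separate, relaxed molecules of the two sides at ωB97X-D/def2-TZVP//B3LYP-D3(BJ)/def2-SVP in the gas phase that comes to -74.8 kcal/mol.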